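Let us start with what stands on the board. One molecule, `FC(F)(F)[C:7]#[N+:6][O-:1]`, is a chain of three reacting atoms: C7 carries the trifluoromethyl group, N6 sits in the middle with a formal positive charge, and O1 at the end holds the formal negative charge. The other molecule, `C/[CH:8]=[CH:2]\Cl`, is an alkene with a chlorine on C2 and a methyl group on C8, both on the same side of the double bond as drawn.

In the product `C[C@@H:8]1[O:1][N:6]=[C:7](C(F)(F)F)[C@@H:2]1Cl` we find two new bonds. C7-C2 forms, joining the carbon with the trifluoromethyl group to the carbon with the chlorine. O1-C8 forms, joining the oxygen to the carbon with the methyl group. As drawn, C7-N6 drops to a double bond and C2-C8 drops to a single bond. At the saddle point the reacting atoms form a ring of five atoms: O1, N6, C7, C2 and C8.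

Now we need energies, and that brings up a matter of convention: what follows is electronic energy at B3LYP-D3(BJ)/def2-SVP in the gas phase wherever nothing else is named, with each barrier counted from the separated molecules. The saddle point and the minima on both sides were optimised at that level, and every other level we write up is a single point on those structures.

How high is the climb from the two separate molecules to this ring? For the geometry's own level the calculation gives a barrier of 8.8 kcal/mol in electronic energy above the separated molecules at B3LYP-D3(BJ)/def2-SVP in the gas phase. And what does closing the ring return? Here we get a reaction energy in electronic energy between the separate, relaxed molecules of the two sides at B3LYP-D3(BJ)/def2-SVP in the gas phase that comes to -48.0 kcal/mol.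

What do the other levels say of the same saddle point? We take the remaining levels by name, one after another. With the other basis set we write a barrier of 7.5 kcal/mol in electronic energy above the separated molecules at B3LYP-D3(BJ)/6-31G(d)//B3LYP-D3(BJ)/def2-SVP in the gas phase. As for the shift, set against B3LYP-D3(BJ)/def2-SVP, B3LYP-D3(BJ)/6-31G(d)//B3LYP-D3(BJ)/def2-SVP lowers the barrier, counted from the separated molecules, by 1.3 kcal/mol, both in electronic energy in the gas phase. Next on the board comes a barrier of 14.2 kcal/mol in electronic energy above the separated molecules at B3LYP/6-31G(d)//B3LYP-D3(BJ)/def2-SVP in the gas phase. Here set against B3LYP-D3(BJ)/def2-SVP, B3LYP/6-31G(d)//B3LYP-D3(BJ)/def2-SVP raises the barrier, counted from the separated molecules, by 5.5 kcal/mol, both in electronic energy in the gas phase. Then we turn to the next name, where set against B3LYP-D3(BJ)/def2-SVP, PBE0-D3(BJ)/def2-SVP//B3LYP-D3(BJ)/def2-SVP moves the barrier, counted from the separated molecules, by 0.8 kcal/mol, which counts as about the same, both in electronic energy in the gas phase. The remaining level yields a barrier of 16.3 kcal/mol in electronic energy above the separated molecules at M06-2X/def2-TZVP//B3LYP-D3(BJ)/def2-SVP in the gas phase. For this one, set against B3LYP-D3(BJ)/def2-SVP, M06-2X/def2-TZVP//B3LYP-D3(BJ)/def2-SVP raises the barrier, counted from the separated molecules, by 7.5 kcal/mol, both in electronic energy in the gas phase.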